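`C[C:1]1=[C:2](Br)[O:7][C:10](=[O:5])[C:4]1=[O:6]`

The ring in this case holds five atoms: C1, C2, O7, C10 and C4. C1 bears a methyl group and C2 bears bromine, and the ring double bond joins these two carbons. O7 links C2 to C10, while C10 and C4 are adjacent carbonyl carbons, with O5 on C10 and O6 on C4. The step under discussion is `C[C:1]1=[C:2](Br)[O:7][C:10](=[O:5])[C:4]1=[O:6]>>C[C:1]([C:2](Br)=[O:7])=[C:4]=[O:6].[C-:10]#[O+:5]`.

As drawn, from left to right, this step is a loss of carbon monoxide from a furan-2,3-dione to an alpha-oxoketene.

The bonds O7-C10 and C10-C4 break, and C10 departs with O5 as carbon monoxide. In the open chain, O7-C2 rises to a double bond, C4-C1 rises to a double bond, and C1-C2 drops to a single bond.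

From the structures alone, the adjacent carbonyls and the very stable leaving molecule should ease the barrier. The forecaster reasoned that two ring bonds would be partly broken at the saddle point. It expected the new pi bonds to repay that cost only in part, and it concluded that this cost would outweigh those aids. For the balance of the step, the forecaster reasoned that the two ring bonds would be traded for a ketene cumulene, a carbonyl and a stronger carbon-oxygen bond in carbon monoxide. It expected the electronic balance to be close to thermoneutral and slightly uphill.

What follows is electronic energy at ωB97M-V/def2-TZVP on geometries from B3LYP-D3(BJ)/def2-SVP in the gas phase wherever nothing else is named, with each barrier counted from the reactant at its lowest located minimum. The saddle point stands at a barrier in electronic energy above the reactant at its lowest located minimum at ωB97M-V/def2-TZVP//B3LYP-D3(BJ)/def2-SVP in the gas phase that comes to 22.2 kcal/mol. The blind forecast of 33.0 kcal/mol for the barrier in electronic energy above the reactant at its lowest located minimum at ωB97M-V/def2-TZVP//B3LYP-D3(BJ)/def2-SVP in the gas phase was 10.8 kcal/mol too high.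

How does this climb read in the other kinds of energy? The first entry is a barrier in electronic energy with zero-point energy above the reactant at its lowest located minimum at ωB97M-V/def2-TZVP//B3LYP-D3(BJ)/def2-SVP in the gas phase that comes to 19.7 kcal/mol. Next comes a barrier in enthalpy above the reactant at its lowest located minimum at ωB97M-V/def2-TZVP//B3LYP-D3(BJ)/def2-SVP in the gas phase that comes to 20.3 kcal/mol.

The free energy of activation is the free-energy difference between the saddle point and the reactant, the quantity that enters the rate constant of transition state theory. The calculation places here a barrier in free energy (harmonic, 1 atm) above the reactant at its lowest located minimum at ωB97M-V/def2-TZVP//B3LYP-D3(BJ)/def2-SVP in the gas phase that comes to 19.0 kcal/mol. Going from electronic energy to free energy (harmonic, 1 atm) at B3LYP-D3(BJ)/def2-SVP in the gas phase lowers the barrier, counted from the reactant at its lowest located minimum, by 3.2 kcal/mol. The treatment of low modes brings a barrier in free energy (low modes after Grimme, 1 atm) above the reactant at its lowest located minimum at ωB97M-V/def2-TZVP//B3LYP-D3(BJ)/def2-SVP in the gas phase that comes to 19.1 kcal/mol. For the standard state, the entries are a barrier in free energy (harmonic, 1 M) above the reactant at its lowest located minimum at ωB97M-V/def2-TZVP//B3LYP-D3(BJ)/def2-SVP in the gas phase that comes to 19.0 kcal/mol and a barrier in free energy (low modes after Grimme, 1 M) above the reactant at its lowest located minimum at ωB97M-V/def2-TZVP//B3LYP-D3(BJ)/def2-SVP in the gas phase that comes to 19.1 kcal/mol.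

The count also has a second starting point, which yields a barrier in electronic energy above the minimum at the reactant end of the path at ωB97M-V/def2-TZVP//B3LYP-D3(BJ)/def2-SVP in the gas phase that comes to 22.2 kcal/mol.

Where does the step lead? The step shows a 4.1 kcal/mol reaction energy in electronic energy between the minima at the two ends of the path at ωB97M-V/def2-TZVP//B3LYP-D3(BJ)/def2-SVP in the gas phase. The path also shows an 8.8 kcal/mol reaction energy in electronic energy between the minima at the two ends of the path at B3LYP-D3(BJ)/def2-SVP in the gas phase. The calculation reaches a 6.0 kcal/mol reaction energy in electronic energy between the separate, relaxed molecules of the two sides at ωB97M-V/def2-TZVP//B3LYP-D3(BJ)/def2-SVP in the gas phase. The blind forecast of 4.0 kcal/mol for the reaction energy in electronic energy between the separate, relaxed molecules of the two sides at ωB97M-V/def2-TZVP//B3LYP-D3(BJ)/def2-SVP in the gas phase was 2.0 kcal/mol too low, which counts as a hit.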